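Question: across the step `FC(F)(F)[C:2]([CH:5]=[CH2:9])=[O:6].C1CO[CH:4]=[CH:3]C1>>FC(F)(F)[C:2]1=[CH:5][CH2:9][C@@H:4]2OCCC[C@@H:3]2[O:6]1`, which bonds are new, which are changed, and where does this step stand in its class?

As drawn, from left to right, this step is a hetero-Diels-Alder reaction of a heterodiene with an alkene.

The heterodiene is the ketone with the chain O6, C2, C5, C9. C2 is the carbonyl carbon: it carries O6, the trifluoromethyl group and the vinyl group. C5 is the inner vinyl carbon and bears one hydrogen, and C9 is a methylene end. The alkene is a six-membered cyclic enol ether whose double bond joins C4 and C3, each bearing one hydrogen. C4 carries the ring oxygen, and C3 carries a ring methylene.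

The product is one molecule with two fused six-membered rings, and they share the bond between C4 and C3. One ring is that of the enol ether, and the new ring runs through O6, C2, C5, C9, C4 and C3. C9-C4 forms, and O6-C3 forms. No bond breaks. C2-O6 drops to a single bond, C9-C5 drops to a single bond, and C4-C3 drops to a single bond, while C5-C2 rises to a double bond. The trifluoromethyl group stands on C2 of this new double bond, and C4 and C3 are drawn with defined configuration.

The two levels differ in how the energy is computed, not in the structures: the geometries are those of B3LYP-D3(BJ)/def2-SVP; all energies are electronic energies in the gas phase; a reaction energy is the difference between the separate, relaxed molecules of the two sides. This step's reaction energy reads -29.3 kcal/mol at B3LYP-D3(BJ)/def2-SVP and -22.0 kcal/mol at B3LYP-D3(BJ)/def2-TZVP; that is a shift of +7.3 kcal/mol. Within the class, over 174 counted steps, the shift has a median of +7.1 kcal/mol, eight of ten from +6.6 kcal/mol to +7.9 kcal/mol; this step, one of those counted, lies inside that span. For a further step of this class, the estimate of the reaction energy at B3LYP-D3(BJ)/def2-TZVP is the value at B3LYP-D3(BJ)/def2-SVP plus 7.1 kcal/mol, give or take 0.8 kcal/mol (how far that span reaches from its median); the margin is on the shift between the two levels alone, not on how accurate either level is. On this step: -29.3 kcal/mol plus 7.1 kcal/mol gives -22.2 kcal/mol; the value computed at B3LYP-D3(BJ)/def2-TZVP is -22.0 kcal/mol, a gap of 0.2 kcal/mol, inside the margin.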